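In the reaction as drawn, `COC(=O)[C:8]1=[CH:2][C@@H:6]2[C@@H](Cl)[C@H](C)[C@H:9]1[O:5][C:4]2=O>>COC(=O)[C:8]1=[CH:9][C@@H](C)[C@H](Cl)[CH:6]=[CH:2]1.O=[C:4]=[O:5]`, a methyl ester group sits on the alkene carbon C8, and a chlorine-bearing carbon and a methyl-bearing carbon stand next to the bridgehead carbons C6 and C9 respectively. As drawn, from left to right, this step is a retro-Diels-Alder loss of carbon dioxide from the bicyclic adduct of a 2-pyrone and an alkene. Three bridges of two atoms each join C6 and C9 in the reactant: the alkene pair C2 and C8, the saturated pair with the chlorine and the methyl group, and the lactone pair of carbonyl carbon C4 and ring oxygen O5. C6 bears one hydrogen and is bonded to C2, to C4 and to the chlorine-bearing carbon. C9 bears one hydrogen and is bonded to C8, to O5 and to the methyl-bearing carbon. C2 carries one hydrogen. Two bonds break: C6-C4 and C9-O5. The lactone bridge becomes carbon dioxide, `O=[C:4]=[O:5]`, in which O5-C4 rises to a double bond. What is new in the six-membered carbocycle of `COC(=O)[C:8]1=[CH:9][C@@H](C)[C@H](Cl)[CH:6]=[CH:2]1` is a pair of ring double bonds: C6-C2 rises to a double bond, C8-C9 rises to a double bond, and C2-C8 drops to a single bond that links them. C6 and C9 are now alkene carbons, each with one hydrogen. Measured from the reactant at its lowest located minimum, the two barriers share one level, B3LYP-D3(BJ)/def2-SVP in the gas phase, which also gave geometries and harmonic frequencies; in this class one molecule passes through the saddle point. The zero-point energy is the vibrational energy left at absolute zero; the saddle point's share less the starting point's is added to the electronic barrier. -2.7 kcal/mol: that is the correction of this step, whose barrier is 32.5 kcal/mol in electronic energy and 29.8 kcal/mol with zero-point energy. Four in five of 413 counted steps of the class show a correction from -2.7 kcal/mol to -2.4 kcal/mol, median -2.6 kcal/mol; this step's correction lies at the lower end of that range. Take 2.6 kcal/mol off a further step's electronic barrier to estimate its barrier with zero-point energy; of the class's counted steps at least four in five lay within the margin, 0.2 kcal/mol. Checked on this step itself: 29.9 kcal/mol from the rule, 29.8 kcal/mol from the calculation, a distance of 0.1 kcal/mol, inside the margin.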